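`C=C[N:3]=[N+:5]=[N-:4].C/[CH:8]=[CH:6]\[N+](=O)[O-]>>C=C[N:3]1[N:5]=[N:4][C@@H:6]([N+](=O)[O-])[C@H:8]1C`

`COC[N:3]=[N+:5]=[N-:4].C/[CH:8]=[CH:6]\[N+](=O)[O-]>>COC[N:3]1[N:5]=[N:4][C@H:6]([N+](=O)[O-])[C@@H:8]1C`

As drawn, from left to right, either reaction is a 1,3-dipolar cycloaddition of an azide to an alkene.

In both reactions the alkene is the same molecule: its double bond joins C8 and C6, with a methyl group on C8 and a nitro group on C6. The vinyl member and the methoxymethyl member also share the azide unit, a chain of three nitrogens in which N3 carries the substituent, N5 stands in the middle and N4 is the terminal atom. The same two bonds form in each: N3-C8 and N4-C6. C8-C6 drops to a single bond, and so does N3-N5. No bond is drawn as breaking, and N5 stays linked to N3 and N4. The one group that is changed sits directly on N3, an atom that gains a bond. In the vinyl member it is a vinyl group, joined to N3 through a carbon that is double-bonded to a terminal methylene carbon. In the methoxymethyl member it is a methoxymethyl group, joined to N3 through a methylene carbon that bears the oxygen of a methoxy unit. Each product is a triazoline, a ring of the five atoms N3, N5, N4, C6 and C8, with a double bond between N5 and N4, the nitro group on C6, the methyl group on C8 and the varied group on N3.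

The barriers are told in electronic energy, all of them at B3LYP-D3(BJ)/def2-SVP; the two barriers have one kind of zero: the separated molecules; the geometries come from the gas phase for both media; at 1.0 kcal/mol or less a gap counts as too close to call. The barriers in the gas phase are 12.8 kcal/mol for the vinyl member and 10.3 kcal/mol for the methoxymethyl member: the methoxymethyl member has the lower one, by 2.5 kcal/mol. In a conductor-like polarizable continuum model of toluene the barrier is 13.0 kcal/mol for the vinyl member and 11.1 kcal/mol for the methoxymethyl member; the methoxymethyl member's is the lower by 1.9 kcal/mol. The change from the gas phase to the conductor-like model of toluene moves the vinyl member's barrier by +0.2 kcal/mol and the methoxymethyl member's by +0.8 kcal/mol; the methoxymethyl member's barrier less the vinyl member's makes a gap of -2.5 kcal/mol before the change and of -1.9 kcal/mol after, a move of 0.6 kcal/mol. With 490 pairs of 505 reactions of this class counted, a barrier's move has a median size of 0.8 kcal/mol, a gap's move one of 0.3 kcal/mol, and eight of ten gaps move by no more than 0.6 kcal/mol; 278 of the pairs have a gap that is called in the gas phase: in the conductor-like model of toluene the order is kept in 253 of these, turned round in none and too close to call in 25; this pair is one of those counted. Should a further pair of this class come up, the gap in the gas phase stands for the gap in the conductor-like model of toluene, give or take 0.6 kcal/mol in eight cases of ten; a barrier by itself moves by 0.8 kcal/mol in the median, at least twice as far as a gap (0.3 kcal/mol); the 0.6 kcal/mol comes from the spread of the gaps' moves and holds nothing of the error of the continuum model. This pair's own move of the gap, 0.6 kcal/mol, lies within the 0.6 kcal/mol of eight in ten; and the order stands: the lower barrier is the methoxymethyl member's in the gas phase and in the conductor-like model of toluene.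

How often such an estimate holds was counted on some computed cases of the class; for further cases it may hold less often.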